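Of the three bonds that form or break in this step, which one moves first?

The step as drawn: `Clc1cccc([C:2]#[CH:1])c1.Cl[B:4](Cl)[Cl:9]>>Clc1cccc(/[C:2](=[CH:1]/[Cl:9])[B:4](Cl)Cl)c1`.

The step drawn here, read from left to right, is a haloboration of an alkyne, boron and the halogen adding to one side over four centres.

Partner A is `[CH:1]#[C:2]c1cccc(Cl)c1`, which bears C1 and C2, and partner B is `Cl[B:4](Cl)[Cl:9]`, which bears B4 and Cl9.

Start with the structures. C2 is the inner alkyne carbon and carries the aryl ring, whose chlorine stands meta to the alkyne. C1 is the terminal carbon and carries the hydrogen. B4 carries three chlorines, and Cl9 is the one that moves. Two bonds must form, C2-B4 and C1-Cl9, and one must break, B4-Cl9. What has to be known, then? Where the atoms stand at the saddle point, how far each bond has come there, and what the passage costs.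

The saddle point shows C2-B4 at 1.73 Å and C1-Cl9 at 2.44 Å and B4-Cl9 at 1.92 Å at the transition state. A length says little until it has an end point beside it, and the path supplies these: B4-Cl9 measuring 1.75 Å at the reactant end of the path, C2-B4 measuring 1.57 Å at the product end of the path and C1-Cl9 measuring 1.74 Å.

Lengths of different bonds are poor measures of progress, though. How far has each bond come? Bond orders are Wiberg bond orders in the IAO basis and charges are IAO charges, at B3LYP-D3(BJ)/def2-SVP. C2-B4 has made 65% of its change in bond order at the transition state. C1-Cl9 has made 23% of its change in bond order. B4-Cl9 has made 33% of its change in bond order.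

So what is the sequence? Along the path C1-Cl9 lags behind C2-B4, and along the path C2-B4 changes before B4-Cl9. Along the path C1-Cl9 and B4-Cl9 change together.

And where on the way does the saddle point lie? This is a central transition state, and the path has a single stage.

Now the cost, and here the convention needs stating: unless something else is named, barriers are counted from the separated molecules and given in electronic energy with zero-point energy, in the gas phase, at ωB97M-V/def2-TZVP//B3LYP-D3(BJ)/def2-SVP. The climb comes out as a barrier that comes to 20.5 kcal/mol in electronic energy with zero-point energy above the separated molecules at ωB97M-V/def2-TZVP//B3LYP-D3(BJ)/def2-SVP in the gas phase.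

What does it take to bend each partner into shape? The electronic distortion energy of partner B at B3LYP-D3(BJ)/def2-SVP in the gas phase, 28.9 kcal/mol, is larger than that of partner A, 16.6 kcal/mol. The 16.6 kcal/mol of electronic energy to distort partner A, the 28.9 kcal/mol of electronic energy to distort partner B and the electronic interaction energy of -29.3 kcal/mol between them add up to the barrier of 16.2 kcal/mol in electronic energy above the separated molecules at B3LYP-D3(BJ)/def2-SVP in the gas phase.

Which partner gives electrons? Between the frontier orbitals, the gap from the HOMO of partner B to the LUMO of partner A at B3LYP-D3(BJ)/def2-SVP, 7.2 eV, is larger than the gap from the HOMO of partner A to the LUMO of partner B at B3LYP-D3(BJ)/def2-SVP, 5.2 eV. The atom to look at is C1, and the calculation has C1 with a charge of -0.21 e at the reactant end of the path and C1 with a charge of 0.01 e at the transition state.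

Where does the step end? Its balance is a reaction energy of -12.7 kcal/mol in electronic energy with zero-point energy between the separate, relaxed molecules of the two sides at ωB97M-V/def2-TZVP//B3LYP-D3(BJ)/def2-SVP in the gas phase.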